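Which bonds have to be made and broken in `COC(=O)[C:2]#[N+:9][S-:6].FC(F)(F)[C:3]#[CH:4]>>COC(=O)[c:2]1[n:9][s:6][c:3](C(F)(F)F)[cH:4]1`? Two bonds form, C2-C4 and S6-C3, and no bond breaks.

What becomes of the bonds already there? C2-N9 is drawn as a triple bond in `COC(=O)C#[N+][S-]`, and C4-C3 is drawn as a triple bond in `C#CC(F)(F)F`. In the product `COC(=O)c1cc(C(F)(F)F)sn1` both stand as bonds of the ring, and neither is a triple bond any more.

Which atoms of the sulfur-bearing reactant take part? The chain C2, N9, S6 does. C2 carries the methyl ester group, N9 bears a formal plus charge and S6 bears a formal minus charge. The new bonds go to the two ends of this chain, C2 and S6. N9 stands in the middle and takes no new bond, and the nitrogen-sulfur bond is kept.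

Which atoms of the other reactant take part? C3 and C4 do, the two carbons of the triple bond. C3 carries the trifluoromethyl group and C4 carries a hydrogen. The two ends differ, so the pairing is a real question. As drawn, the hydrogen-bearing C4 joins C2, and the trifluoromethyl-bearing C3 joins S6.

What ring results? The ring of the product has five atoms: going round, C2, N9, S6, C3, C4 and back to C2. The ester group stays on C2, the trifluoromethyl group stays on C3, and the one ring hydrogen stays on C4, which stands between them. Every atom of both reactants ends up in this one product, and nothing leaves. The formal charges of the chain are gone, and the product is drawn with no charged atom.

How high is the barrier to this ring closure?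

No structure was relaxed in a solvent: each number there rests on single points at the gas-phase geometries and is set against the gas phase; energies are electronic, at B3LYP-D3(BJ)/def2-SVP, the barrier counted from the complex of the two partners; 0.5 kcal/mol or less counts as about the same. The calculation finds a barrier of 6.8 kcal/mol in the gas phase. For acetonitrile, the conductor-like model raises the barrier by 0.8 kcal/mol; SMD raises it by 1.0 kcal/mol. For toluene, the conductor-like model raises the barrier by 0.4 kcal/mol; SMD raises it by 0.7 kcal/mol: the first counts as about the same as in the gas phase. In the conductor-like model the barrier comes out about the same in acetonitrile and in toluene: 0.4 kcal/mol apart.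

By charge is meant the IAO charge. The labelled atoms are C2, N9 and S6 of the chain and C3 and C4 of the triple bond as drawn; at them C2-C4 and S6-C3 form, and the triple bonds C2-N9 and C4-C3 become ring bonds. Signs aside, the labelled atoms bear 0.20 e more charge at the transition state than at the reactant end of the path. Take 100 steps computed alike whose labelled atoms bear over 0.10 e more charge, signs aside, at the transition state: acetonitrile in the conductor-like model lowers the barrier in 64 of them, leaves it about the same in 20 and raises it in 16; this step is among the 16 with the higher barrier; in SMD acetonitrile raises this step's barrier.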